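Let us put the step on the board: `c1ccc2/c([nH][n:3]cc2c1)=N\NC(/C=C/c1ccc(OCC)cc1)=O.C=C[CH2:6][Br:1]>>c1(/c2c(cccc2)c[n+:3]([nH]1)[CH2:6]C=C)=N/NC(/C=C/c1ccc(cc1)OCC)=O.[Br-:1]`. We begin with the neighbours. N3 sits in a six-membered ring fused to a benzene ring, and it is bonded to a ring carbon bearing hydrogen on one side and to a ring nitrogen bearing hydrogen on the other. That ring nitrogen is attached to the ring carbon with the exocyclic double bond to nitrogen, and from there a chain runs through an amide carbonyl and an alkene to an ethoxy-substituted benzene ring. C6 is a methylene carbon, with the bromine on one side and the vinyl group on the other. The step is a substitution of halide by the ring nitrogen of a pyridine-type heteroarene. So N3-C6 forms and C6-Br1 breaks, and in the product N3 bears a formal positive charge beside a bromide anion.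

Three pictures can be set side by side. In the reactant we have C6-Br1 of length 1.96 Å at the start of the path. How long are the two bonds at the saddle point, and how close to a line do the three atoms stand? The calculation gives N3-C6 at 1.89 Å and C6-Br1 at 2.59 Å in the transition structure, with N3-C6-Br1 at 167° at the saddle point. The product side shows N3-C6 at 1.47 Å in the path's last minimum.

How much bonding do the two carry at the saddle point? We want bond orders and charges here, and bond orders (Wiberg) and charges come from GFN2-xTB. The optimised structure has an N3-C6 bond order of 0.39 at the transition state, beside a C6-Br1 bond order of 0.42. Which partner gives electrons? The substrate has given up charge at the saddle point, and the allyl bromide has taken up charge at the transition state.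

How high does this step stand? The scale is gas-phase electronic energy, from the separate molecules, where nothing else is named. The neural network potential OrbMol v2 yielded the energies and structures. The calculation assigns this step a barrier that comes to 29.7 kcal/mol. A single starting conformer underlies the barrier. The potential imitates ωB97M-V/def2-TZVPD.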